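Three groups can be read off the reactant `C/[N:8]=[C:4](/[N:7]=[N+:1]=[N-:5])c1ccccc1Cl` at its reacting atoms. A methyl group sits on N8, a phenyl ring sits on C4, and the azide chain is attached to C4 through N7. The phenyl ring carries a chlorine on the ring carbon next to the one bonded to C4, which makes it an ortho-chlorophenyl group. As drawn, N8 and C4 are joined by a double bond, and the methyl group is the only substituent on N8. The azide chain runs from N7 through the central nitrogen N1, which carries the formal positive charge, to the terminal nitrogen N5, which carries the formal negative charge. Apart from the benzene ring, the reactant is an open chain.

In this step, the new bond N8-N5 forms and joins the methyl-bearing nitrogen to the end of the azide chain. N8-C4 and N7-N1 drop to single bonds, and C4-N7 gains double-bond character. N1 and N5 remain bonded to each other in the product.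

The product `C[n:8]1[n:5][n:1][n:7][c:4]1-c1ccccc1Cl` is a tetrazole, with a five-membered ring of one carbon and four nitrogens. No atom leaves, so reactant and product are isomers. Going round the ring, the atoms are N8, C4, N7, N1 and N5, and N5 is bonded back to N8. The methyl group stays on N8, now a ring nitrogen. The ortho-chlorophenyl group stays on C4, now the ring carbon, so the two groups stand on neighbouring ring atoms. The chlorine remains on the benzene ring, outside the new ring. N7, N1 and N5 carry no substituent in the product, and the formal charges of the azide chain are gone.

A card of this reaction's class is counted over 34 reactions that we have computed ourselves, each with a path that joins its two ends; each is, as drawn, an azide-tetrazole ring closure; all of them start from an N-methylimidoyl azide. The level is ωB97M-V/def2-TZVP//B3LYP-D3(BJ)/def2-SVP in the gas phase, the energies are electronic, and a barrier counts from the minimum at the reactant end of the path. Eight of ten barriers of the card lie between 13.6 kcal/mol and 14.0 kcal/mol; the median is 13.8 kcal/mol. As an estimate for a member left out, the median of the others has a mean absolute error of 0.2 kcal/mol; for 100% of the members it lies within two kcal/mol. Left out in its turn, this reaction is given 13.8 kcal/mol. The calculation gives a barrier of 14.2 kcal/mol. That lies over the upper end of the span of the card's middle eight tenths. The estimate is 0.4 kcal/mol too low; this miss is about as large as the card's mean error, 0.2 kcal/mol. At the saddle point, N8-N5 measures 2.18 Å to 2.20 Å in eight of ten of the card's reactions, 2.19 Å by the card's estimate and 2.19 Å in the calculation. By how far its bonds have changed, this is an early transition state.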